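The nitrone `C=CC[N+:7](=[CH2:3])[O-:1]` carries an allyl group on N7, which also bears the formal positive charge and a double bond to the methylene carbon C3; O1, singly bonded to N7, bears the formal negative charge. The allyl group's own carbon-carbon double bond bears no label and stands unchanged in the product as drawn. The alkyne `N#C[C:5]#[C:9]C#N` has a cyano group on each of C5 and C9, so the two ends of its triple bond carry the same substituent. N7 stands between C3 and O1, so the nitrone offers a chain of three atoms with C3 and O1 as its ends, and the alkyne offers the pair C5 and C9. The product as drawn is `C=CC[N:7]1[CH2:3][C:5](C#N)=[C:9](C#N)[O:1]1`. Its ring of five atoms runs from N7 through C3, C5, C9 and O1 back to N7. C3-C5 forms at the methylene end and O1-C9 forms at the oxygen end. With a cyano group on each alkyne carbon, the opposite pairing of the ends leads to the same drawn structure. C3-N7 drops to a single bond, and C3 becomes a ring methylene bonded to N7 and C5. C5-C9, a triple bond in the alkyne, is a double bond in the ring, and each of its carbons keeps its cyano group. N7 and O1 carry no formal charge in the product, and N7 keeps the allyl group. At the saddle point the reacting atoms O1, C3, C5, N7 and C9 form a ring of five atoms.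

Each number in a solvent rests on single points at the gas-phase geometries, in electronic energy at B3LYP-D3(BJ)/def2-SVP, and is set against the gas phase; the barrier is counted from the complex of the two partners; up to 0.5 kcal/mol counts as about the same. The calculation gives this cycloaddition a barrier of 8.9 kcal/mol in the gas phase. In the conductor-like model acetonitrile lowers the barrier by 1.8 kcal/mol and toluene lowers it by 0.9 kcal/mol. In SMD acetonitrile lowers the barrier by 2.4 kcal/mol and toluene lowers it by 1.1 kcal/mol. Between the conductor-like model and SMD the barrier differs most for acetonitrile: by 0.6 kcal/mol, SMD's being the lower. By charge is meant the IAO charge. The labelled atoms are the oxygen O1, the methylene carbon C3 and the nitrogen N7 of the nitrone and the alkyne carbons C5 and C9; at them C3-C5 and O1-C9 form, C3-N7 drops to a single bond and C5-C9 drops to a double bond. At the transition state the labelled atoms bear 0.21 e less charge, signs aside, than at the reactant end of the path. Of every 100 steps computed alike whose labelled atoms bear over 0.10 e less charge, signs aside, at the transition state, acetonitrile in the conductor-like model lowers the barrier in 31, leaves it about the same in 35 and raises it in 34: this step is one of the 31 with the lower barrier; in SMD acetonitrile lowers this step's barrier.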